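Let us start at the board with `COC(=O)C[N+:4](=[CH2:9])[O-:7].C[C:2](C(F)(F)F)=[CH2:3]>>COC(=O)C[N:4]1[CH2:9][C@:2](C)(C(F)(F)F)[CH2:3][O:7]1`. On the left, N4 carries the formal positive charge and a methylene bearing the methyl ester; it is double-bonded to the bare methylene end C9 and single-bonded to O7, which carries the formal negative charge. In the alkene, C2 bears a methyl group and a trifluoromethyl group and is double-bonded to the terminal methylene C3.

The step drawn here, read from left to right, is a 1,3-dipolar cycloaddition of a nitrone to an alkene. We draw C9-C2 as it forms and O7-C3 as it forms, while C9-N4 drops to a single bond and C2-C3 drops to a single bond. The product holds a ring of five atoms, and C2 ends up with four carbon neighbours.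

What should the climb cost? The forecaster reasoned that the trifluoromethyl group would tighten the alkene's interaction with the nitrone. The forecaster thought that the quaternary carbon taking shape at C2 would cost energy at the transition state. For the overall energy, the forecaster argued that trading two pi bonds for two sigma bonds should release energy, and it reasoned that the new quaternary carbon and the lost stabilisation of the nitrone would temper that release.

Let us fix our terms: what follows is electronic energy at ωB97M-V/def2-TZVP on geometries from B3LYP-D3(BJ)/def2-SVP in the gas phase, with each barrier counted from the separated molecules, wherever nothing else is named. The transition state computed for this step is the endo one; the exo one lies lower in energy. Endo and exo go by the alkene's methyl group here, and not by its trifluoromethyl group. Our first count arrives at a barrier of 11.6 kcal/mol at ωB97M-V/def2-TZVP//B3LYP-D3(BJ)/def2-SVP in the gas phase, in electronic energy, above the separated molecules. The blind forecast of 16.0 kcal/mol for the barrier in electronic energy above the separated molecules at ωB97M-V/def2-TZVP//B3LYP-D3(BJ)/def2-SVP in the gas phase turned out 4.4 kcal/mol too high.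

Where else can we start counting? We have a second zero, the complex that the two partners form. There the calculation reports a barrier of 15.3 kcal/mol at ωB97M-V/def2-TZVP//B3LYP-D3(BJ)/def2-SVP in the gas phase, in electronic energy, above the complex of the two partners. Counted from the complex of the two partners the barrier in electronic energy at B3LYP-D3(BJ)/def2-SVP in the gas phase is 6.9 kcal/mol higher than counted from the separated molecules. One caution: in a basis of this size each partner borrows the other's basis functions once the two are close, which lowers the complex and the transition state by a few kcal/mol against the separated molecules (basis-set superposition).

Now we keep the geometries and change the method on top of them. The barrier in electronic energy above the separated molecules in the gas phase, always with the saddle point and the minima on both sides as optimised at B3LYP-D3(BJ)/def2-SVP, comes to 5.7 kcal/mol at B3LYP-D3(BJ)/def2-SVP, 10.1 kcal/mol at M06-2X/6-311+G(d,p), 4.4 kcal/mol at PBE0-D3(BJ)/def2-SVP, 9.7 kcal/mol at PBE0-D3(BJ)/def2-TZVP and 11.6 kcal/mol at ωB97M-V/def2-TZVP. Let us take these one by one against the level of the geometries. For the first comparison, in electronic energy in the gas phase, the change from B3LYP-D3(BJ)/def2-SVP to M06-2X/6-311+G(d,p)//B3LYP-D3(BJ)/def2-SVP raises the barrier, counted from the separated molecules, by 4.4 kcal/mol. Staying with that reference, in electronic energy in the gas phase, the change from B3LYP-D3(BJ)/def2-SVP to PBE0-D3(BJ)/def2-SVP//B3LYP-D3(BJ)/def2-SVP lowers the barrier, counted from the separated molecules, by 1.3 kcal/mol. Last in this row, in electronic energy in the gas phase, the change from B3LYP-D3(BJ)/def2-SVP to PBE0-D3(BJ)/def2-TZVP//B3LYP-D3(BJ)/def2-SVP raises the barrier, counted from the separated molecules, by 4.0 kcal/mol.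

We can also change the surroundings of the same saddle point. At B3LYP-D3(BJ)/def2-SVP, in electronic energy, a conductor-like polarizable continuum model of acetonitrile in place of the gas phase raises the barrier, counted from the separated molecules, by 3.9 kcal/mol. With the second model of that solvent, at B3LYP-D3(BJ)/def2-SVP, in electronic energy, the SMD (solvation model based on density) continuum model of acetonitrile in place of the gas phase raises the barrier, counted from the separated molecules, by 3.0 kcal/mol. Moving to the other solvent, at B3LYP-D3(BJ)/def2-SVP, in electronic energy, a conductor-like polarizable continuum model of toluene in place of the gas phase raises the barrier, counted from the separated molecules, by 2.0 kcal/mol. Its second model completes the set: at B3LYP-D3(BJ)/def2-SVP, in electronic energy, the SMD (solvation model based on density) continuum model of toluene in place of the gas phase raises the barrier, counted from the separated molecules, by 2.0 kcal/mol.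

That leaves the place where the step leads. The two sides differ by a reaction energy of -36.8 kcal/mol at ωB97M-V/def2-TZVP//B3LYP-D3(BJ)/def2-SVP in the gas phase, in electronic energy, between the separate, relaxed molecules of the two sides. The blind forecast of -28.0 kcal/mol for the reaction energy in electronic energy between the separate, relaxed molecules of the two sides at ωB97M-V/def2-TZVP//B3LYP-D3(BJ)/def2-SVP in the gas phase turned out 8.8 kcal/mol too high. The path ends with a reaction energy of -32.0 kcal/mol at ωB97M-V/def2-TZVP//B3LYP-D3(BJ)/def2-SVP in the gas phase, in electronic energy, between the minima at the two ends of the path. The geometry's own level gives a reaction energy of -25.6 kcal/mol at B3LYP-D3(BJ)/def2-SVP in the gas phase, in electronic energy, between the minima at the two ends of the path.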